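`O=[C:5]=[CH:4]F.N#Cc1cccc([CH:9]=[O:3])c1>>N#Cc1cccc([C@H:9]2[C@@H:4](F)[C:5](=O)[O:3]2)c1`

`C[CH:4]=[C:5]=O.N#Cc1cccc([CH:9]=[O:3])c1>>C[C@H:4]1[C:5](=O)[O:3][C@H:9]1c1cccc(C#N)c1`

One class holds both reactions shown: taken from left to right as drawn, either one is a [2+2] cycloaddition of a ketene with a carbonyl compound to a beta-lactone.

The single change between the two structures is the group on C4: a fluorine atom in the fluoro member, a methyl group in the methyl member. The left-hand side of each reaction holds two molecules. One is a ketene, in which C4 is doubly bonded to C5 and C5 is doubly bonded to its oxygen. The other is a benzaldehyde, in which the formyl carbon C9 is doubly bonded to O3 and a cyano group stands meta to C9 on the ring. The right-hand side of each reaction holds one molecule with a four-membered ring. Its ring atoms run C4, C5, O3, C9 and back to C4. Two bonds are new on the right-hand side: C4-C9 and C5-O3. C4-C5 drops to a single bond, and C9-O3 drops to a single bond. The changed group stands directly on a reacting atom on both sides. On the left-hand side, its place is on C4 of the C4-C5 double bond. On the right-hand side, its place is on C4 of the ring, the atom bonded to both C5 and C9.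

The four numbers rest on the structures optimised at B3LYP-D3(BJ)/def2-SVP, on which the harmonic frequencies are computed at the same level; the four reaction energies are computed at B3LYP-D3(BJ)/def2-SVP for the gas phase; for both members the reaction energy is taken between the separate, relaxed molecules of the two sides, right-hand side less left-hand side; lower means more negative or less positive, and a lower member is named only where the two differ by more than 1.0 kcal/mol; in the free energies the temperature is 298.15 K and each molecule is an ideal gas at 1 atm; both reactions join two molecules into one; the entropy lost with the free motion of two molecules enters only the free energy, with a plus sign.

The reaction energies in electronic energy are -39.8 kcal/mol (the fluoro member) and -30.6 kcal/mol (the methyl member); the fluoro member's reaction energy is the lower of the two, by 9.2 kcal/mol.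

In free energy the reaction energy of the fluoro member is -22.8 kcal/mol and that of the methyl member -13.1 kcal/mol, so that the fluoro member lies 9.7 kcal/mol lower.

Subtracting the fluoro member's reaction energy from the methyl member's gives the energy of a formal exchange: the methyl member's reaction forwards, the fluoro member's backwards.

The fluoro member's reaction energy shifts by +17.0 kcal/mol between electronic energy and free energy; the methyl member's shifts by +17.5 kcal/mol; the difference reads +9.2 kcal/mol in electronic energy and +9.7 kcal/mol in free energy and so changes by 0.5 kcal/mol.

The count for this class covers 461 pairs built from 357 reactions: this change of the kind of energy shifts a reaction energy by 18.1 kcal/mol and the difference within a pair by 0.3 kcal/mol, median sizes; in eight pairs out of ten the difference changes by at most 0.7 kcal/mol; a lower member is named in electronic energy in 393 pairs; in free energy that member stays lower in 378, gives way in none, and the call is too close in 15; this pair is part of that count.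

On a further pair from this class, the difference in electronic energy is kept as the estimate in free energy, with 0.7 kcal/mol either way covering eight cases out of ten; the ranking is kept in 378 of 393 ranked pairs; one reaction energy alone shifts by 18.1 kcal/mol in the median, at least double the 0.3 kcal/mol of a difference; the counts compare one setting with the other and give no verdict on the harmonic treatment.

The rule, applied to this pair, misses by 0.5 kcal/mol, within the 0.7 kcal/mol allowed; the ranking is the same both times: the fluoro member lies lower in electronic energy and in free energy.

How often such an estimate holds was counted on some computed cases of the class; for further cases it may hold less often.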